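The methyl member is drawn as `[CH2:9]=[O+:8][O-:4].C[C:1]1=[CH:6]CCC1=O>>C[C@:1]12C(=O)CC[C@H:6]1[CH2:9][O:8][O:4]2`, and the bromo member as `[CH2:9]=[O+:8][O-:4].O=C1CC[CH:6]=[C:1]1Br>>O=C1CC[C@H:6]2[CH2:9][O:8][O:4][C@@:1]12Br`. The pair shown is made of two reactions of a single class: from left to right as drawn, a 1,3-dipolar cycloaddition of a carbonyl oxide to an alkene each time.

Both left-hand sides hold one and the same carbonyl oxide, a chain of three atoms in which C9 is doubly bonded to O8, with a positive formal charge on O8 and a negative one on O4. The partner beside it is, in each member, a five-membered carbon ring that carries a ketone. The double bond of this ring is C6-C1, and C1 is bonded directly to the carbonyl carbon. Each right-hand side is a single molecule with two five-membered rings fused to each other: the ketone ring and a new ring with two neighbouring oxygen atoms. The right-hand sides have two bonds that the left-hand sides lack, C9-C6 and O4-C1, and these close the ring C1, C6, C9, O8, O4. No connection between atoms is gone: C9-O8 drops to a single bond, C6-C1 drops to a single bond, and the two formal charges are absent. The one group changed from one member to the other is the substituent on C1: a methyl group in the methyl member, a bromine atom in the bromo member. On the left-hand side it stands on C1 as an alkene carbon; on the right-hand side it stands on C1 as a ring-fusion carbon, now bonded to O4 as well. On both sides, then, it sits directly on an atom whose bonds change.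

The same structures, those optimised in the gas phase, are used in both media; a difference of 1.0 kcal/mol or less is too close to call; above that, the lower reaction energy is the more negative or less positive one; neither the kind of energy nor the level changes: each number is an electronic reaction energy at B3LYP-D3(BJ)/def2-SVP; one definition serves both members: right-hand side less left-hand side, taken between the separate, relaxed molecules of the two sides. In the gas phase the reaction energy of the methyl member is -60.0 kcal/mol and that of the bromo member -61.9 kcal/mol: a difference of 1.9 kcal/mol, and the bromo member lies lower. For the reaction energy in a conductor-like polarizable continuum model of toluene the calculation returns -57.5 kcal/mol for the methyl member and -59.3 kcal/mol for the bromo member: the bromo member is lower in reaction energy by 1.8 kcal/mol. The difference, the bromo member's reaction energy less the methyl member's, is itself a reaction energy: that of a formal exchange, the bromo member's reaction run forwards and the methyl member's run backwards. The shifts from the gas phase to the conductor-like model of toluene are +2.5 kcal/mol (the methyl member) and +2.6 kcal/mol (the bromo member); the difference reads -1.9 kcal/mol in the gas phase and -1.8 kcal/mol in the conductor-like model of toluene and so changes by 0.1 kcal/mol. From 175 reactions of this class 196 pairs were formed and counted: the median sizes are 2.3 kcal/mol for the shift of a reaction energy and 0.3 kcal/mol for the change of a difference; in eight pairs out of ten the change stays at 0.6 kcal/mol or less; for the 136 pairs that can be ranked in the gas phase, the ranking in the conductor-like model of toluene is the same in 130, reversed in none and too close to call in 6; this pair was itself counted. Looking ahead to the next pair of this class, carry the difference in the gas phase over unchanged; eight times out of ten the difference in the conductor-like model of toluene lies within 0.6 kcal/mol of that; the ranking is kept in 130 of 136 ranked pairs; the 0.3 kcal/mol of a difference compares with 2.3 kcal/mol for a reaction energy on its own: at least double; the 0.6 kcal/mol reflects how the differences scatter, not how accurate the continuum model is. Carried over unchanged, this pair's difference would be off by 0.1 kcal/mol, within the 0.6 kcal/mol allowed; in the gas phase as in the conductor-like model of toluene, the lower reaction energy belongs to the bromo member.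

How often such an estimate holds was counted on some computed cases of the class; for further cases it may hold less often.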